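How far along its path does the saddle point of this step lie, and where does that place the step among others of its class?

The answer begins at the reactant end of the path, before any bond has started to change. There the two molecules stand as on the left of the reaction `[CH:3]#[N+:6][CH2-:1].COC[C:9]#[C:8]C>>COC[C:9]1=[C:8](C)[CH:3]=[N:6][CH2:1]1`. The step drawn here, read from left to right, is a 1,3-dipolar cycloaddition of a nitrile ylide to an alkyne.

The ylide is `[CH:3]#[N+:6][CH2-:1]`, a chain of three heavy atoms. C3 carries one hydrogen and is bonded to N6. N6 is bonded in turn to C1, the methylene end, which carries two hydrogens. As drawn, N6 bears a formal positive charge and C1 a formal negative charge, and the molecule as a whole is neutral. The two ends of this chain, C3 and C1, are the atoms that react. N6 stands between them and takes part in neither new bond.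

The alkyne is `COC[C:9]#[C:8]C`. Its triple bond joins C8 and C9, and neither of these two carbons carries a hydrogen. C8 bears a methyl group. C9 bears a methoxymethyl group: a methylene carbon stands next to C9, and the ether oxygen is bonded to that methylene carbon, with a methyl group on its other side.

Two bonds form. C3-C8 joins the ylide carbon with one hydrogen to the alkyne carbon with the methyl group. C1-C9 joins the methylene end of the ylide to the alkyne carbon with the methoxymethyl group. No bond breaks in the drawing. C8-C9 is a triple bond on the left and a double bond on the right, and so is C3-N6.

The product is `COC[C:9]1=[C:8](C)[CH:3]=[N:6][CH2:1]1`, a neutral molecule with a five-membered ring and no formal charges. Going round that ring one meets C1, N6, C3, C8 and C9. Its two double bonds as drawn are C8-C9 and a carbon-nitrogen double bond. The methyl group stays on C8 and the methoxymethyl group stays on C9, while C3 keeps its one hydrogen and C1 its two.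

At B3LYP-D3(BJ)/def2-SVP in the gas phase: electronic energies, counted from the complex of the two partners; a bond's progress is the share made of its change in Wiberg bond order between the path's two ends. 12.4 kcal/mol is the barrier, -86.4 kcal/mol the reaction energy. The saddle point has C3-C8 at 2.43 Å (bond order 0.22) and C1-C9 at 2.47 Å (bond order 0.20). On the mean the two forming bonds have come 20% of their way at the saddle point; the 46 steps of its class computed alike show a median of 16%, eight of ten between 14% and 20%: this step lies at the upper edge of that span, within a point of its end. Of these steps the half with a reaction energy of -91.5 kcal/mol or under has its saddle points at a median of 16%, the other half at 17%: within a point of each other: in this class the two halves do not part; this step is of the less downhill half. Three classes, computed alike and ordered by their median reaction energies, each with that median and, behind it, the median of how far the bonds have come at its saddle points: this step's own class, 46 steps: -91.5 kcal/mol, 16%; 162 steps of the kind a [3,3]-sigmatropic rearrangement of an allylic cyanate or thiocyanate to an isocyanate or isothiocyanate: -29.8 kcal/mol, 38%; 284 steps of the kind a four-electron ring opening of a 1-azetine: -6.2 kcal/mol, 46%. Within 4 points of the median of this step's class: there lie eight of ten or more of its steps, and so much a next step of the class has to allow for.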